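We start at the reactant end of the path, with the structure on the board: `CC1(C#N)C[C:6](=[O+:5][O-:9])C1`. The drawing has a four-membered carbon ring, and one ring carbon carries both a methyl group and a cyano group. Let us now walk around the ring to the carbon labelled C6, which stands opposite that substituted carbon. Two methylene groups link the two positions. C6 has three neighbours as drawn: those two methylene carbons and O5. O5 is double-bonded to C6 and carries the formal plus charge. O9 is attached to O5 alone and carries the formal minus charge.

Now we write the whole step out with its labels: `CC1(C#N)C[C:6](=[O+:5][O-:9])C1>>CC1(C#N)C[C:6]2(C1)[O:5][O:9]2`. As drawn, from left to right, this step is a closure of a carbonyl oxide to a dioxirane.

Let us read the two sides against each other, atom by atom. The methyl group, the cyano group and the carbon ring appear alike on the left and on the right. O5 has C6 and O9 as its neighbours on both sides. O9 gains a second neighbour, and C6 gains a fourth. C6-O9 forms. C6-O5 drops to a single bond. The formal charges of the left-hand side are gone on the right, and C6 now belongs to two rings.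

We need two conventions on the board for what comes next. The level is B3LYP-D3(BJ)/def2-SVP in the gas phase, the energies are given in electronic energy and a barrier is counted from the minimum at the reactant end of the path, unless something else is named. Also, by bond order is meant the Wiberg bond order in the IAO basis.

How high is the barrier to this ring closure? The calculation gives a barrier of 20.1 kcal/mol above the minimum at the reactant end of the path, in electronic energy at B3LYP-D3(BJ)/def2-SVP in the gas phase. Beside it stands a barrier of 17.1 kcal/mol above the minimum at the reactant end of the path, in electronic energy at ωB97M-V/def2-TZVP//B3LYP-D3(BJ)/def2-SVP in the gas phase. The path has a single stage.

Where does the transition state lie? The transition state lies at 6% of the stretch of the path in which the bonds change. We keep our eyes on the atoms C6 and O9 and write down their distance and bond order. Once 6% of the stretch of the path in which the bonds change lies behind, the electronic energy at B3LYP-D3(BJ)/def2-SVP in the gas phase has come to 20.1 kcal/mol above the minimum at the reactant end of the path; C6-O9 measures 1.97 Å (bond order 0.38).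

How far has the bond change come at the transition state? Judged by how far the bond change has come at the transition state, 11% (under 40% early, over 60% late), the transition state is early; the per cent of the stretch says where it lies on the way, which is another measure.

At what point of the stretch does C6-O9 reach the midpoint of its change? C6-O9 is half changed at 40% of the stretch of the path in which the bonds change.

Now we move along the curve and look at C6-O9 once again. Once 78% of the stretch of the path in which the bonds change lies behind, the electronic energy at B3LYP-D3(BJ)/def2-SVP in the gas phase has come to 0.3 kcal/mol below the minimum at the reactant end of the path; C6-O9 measures 1.57 Å (bond order 0.83).

From the point at 78% of that stretch the energy has 22.6 kcal/mol yet to fall to the minimum at the product end of the path. For the whole step the calculation has a -22.9 kcal/mol reaction energy between the minima at the two ends of the path, in electronic energy at B3LYP-D3(BJ)/def2-SVP in the gas phase.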